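What the forecaster could see was the step as drawn: `C[SiH:8](C)[C@H:6]1[CH:4]=[CH:9][CH:2]=[C:1]1c1cccc(Cl)c1>>C[SiH:8](C)[C@@H:4]1[CH:6]=[C:1](c2cccc(Cl)c2)[CH:2]=[CH:9]1`. It could also see which bonds change, and it could see no number from the calculation: no energy, no distance and no bond order.

As drawn, from left to right, this step is a [1,5]-sigmatropic shift of a silyl group around a cyclopentadiene ring.

What does the drawing say about the atoms? The molecule holds a ring of five carbon atoms. Silicon bears two methyl groups and a hydrogen and stands on C6, a saturated ring carbon joined to C1 and C4. The aryl group stands on C1. As drawn, Si8-C6 breaks and Si8-C4 forms, so C4 becomes the saturated ring carbon. In the ring, C4-C9 drops to a single bond, C9-C2 rises to a double bond, C2-C1 drops to a single bond and C6-C1 rises to a double bond.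

What should the transition state look like from the drawing alone? The forecaster pictured a bridged species with silicon roughly equidistant from C6 and C4. The forecaster reasoned that the long, polarizable bonds of silicon to carbon and its diffuse orbitals would reach both ends comfortably. It expected a central transition state.

What should the two distances be? The forecaster expected Si8-C4 to be marginally longer than Si8-C6, and it expected both to be stretched well beyond a normal single bond between silicon and carbon.

What should the climb cost? The forecaster argued that the ring would keep the two ends of the shift close together and would accommodate the electrons well. It judged that the barrier would be intrinsically low on those two counts.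

Now the distances themselves. The reactant carries an Si8-C6 distance of 1.94 Å at the reactant end of the path, and the product has an Si8-C4 distance of 1.94 Å at the product end of the path. The optimised saddle point has an Si8-C4 distance of 2.19 Å at the transition state. The forecast of 2.38 Å for Si8-C4 was 0.19 Å too long. The bond that is breaking stands at an Si8-C6 distance of 2.19 Å. The forecast of 2.30 Å for Si8-C6 was 0.11 Å too long, which counts as a hit.

How high is the climb to that structure? What follows is free energy (harmonic, 1 M) at ωB97M-V/def2-TZVP on geometries from B3LYP-D3(BJ)/def2-SVP in the gas phase wherever nothing else is named, with each barrier counted from the reactant at its lowest located minimum. For this step, keeping the structures of the saddle point and of the minima on both sides as B3LYP-D3(BJ)/def2-SVP gave them, the barrier in free energy (harmonic, 1 M) above the reactant at its lowest located minimum in the gas phase is 15.2 kcal/mol at B3LYP-D3(BJ)/def2-SVP, 15.2 kcal/mol at B3LYP-D3(BJ)/6-31G(d), 12.6 kcal/mol at M06-2X/6-31G(d), 15.4 kcal/mol at ωB97X-D/6-311+G(d,p) and 13.2 kcal/mol at ωB97M-V/def2-TZVP. The blind forecast of 16.0 kcal/mol for the barrier in free energy (harmonic, 1 M) above the reactant at its lowest located minimum at ωB97M-V/def2-TZVP//B3LYP-D3(BJ)/def2-SVP in the gas phase was 2.8 kcal/mol too high.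

What separates the two sides once the silyl group has moved? The calculation arrives at a reaction energy of 0.3 kcal/mol in free energy (harmonic, 1 M) between the separate, relaxed molecules of the two sides at ωB97M-V/def2-TZVP//B3LYP-D3(BJ)/def2-SVP in the gas phase.

Does a surrounding continuum move the climb? Going from the gas phase to the SMD (solvation model based on density) continuum model of acetonitrile at B3LYP-D3(BJ)/def2-SVP, in electronic energy, moves the barrier, counted from the reactant at its lowest located minimum, by 0.5 kcal/mol, which counts as about the same. Next, going from the gas phase to the SMD (solvation model based on density) continuum model of toluene at B3LYP-D3(BJ)/def2-SVP, in electronic energy, moves the barrier, counted from the reactant at its lowest located minimum, by 0.3 kcal/mol, which counts as about the same.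

What happens to the electrons on the three atoms at the centre of the shift? By bond order is meant the Wiberg bond order in the IAO basis, by charge the IAO charge, at B3LYP-D3(BJ)/def2-SVP. Silicon carries 0.97 e on Si8 at the reactant end of the path and 0.99 e on Si8 at the transition state. Its old partner has -0.36 e on C6 at the reactant end of the path and -0.24 e on C6 at the transition state. Its new partner has -0.15 e on C4 at the reactant end of the path and -0.24 e on C4 at the transition state.

What do the bonds look like at the saddle point? The two bonds to silicon stand at an Si8-C4 bond order of 0.40 and an Si8-C6 bond order of 0.39. Of the ring bonds that the drawing turns into double bonds, the structure has a C6-C1 bond order of 1.30 and a C9-C2 bond order of 1.46. The two ring bonds that the drawing turns into single bonds stand at a C4-C9 bond order of 1.33 and a C2-C1 bond order of 1.37.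

Where on the path does the saddle point stand? Along the way from one side to the other, Si8-C4 has covered 50% of the way to its product bond order, and Si8-C6 has covered 51% of the way to its product bond order. The two forming and breaking bonds have made 51% of their change in bond order on average. The blind forecast that the transition state would be central holds: this is a central transition state.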